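`C[C@H]1[C@@H](S(C)(=O)=O)[C@@H:6]2[C:9](=O)[O:2][C@H:5]1[CH:1]=[CH:7]2`

Two substituted ring carbons flank the reacting atoms of this bridged lactone: the one beside C5 bears a methyl group, and the one beside C6 bears a methylsulfonyl group. The reaction as drawn, with its labels, is `C[C@H]1[C@@H](S(C)(=O)=O)[C@@H:6]2[C:9](=O)[O:2][C@H:5]1[CH:1]=[CH:7]2>>O=[C:9]=[O:2].C[C@H]1[C@@H](S(C)(=O)=O)[CH:6]=[CH:7][CH:1]=[CH:5]1`. On the left, C9 carries a carbonyl oxygen and is joined to C6 and to O2, and O2 is joined to C5, so C9 and O2 form a bridge between C5 and C6. C5 and C6 are also linked through the doubly bonded pair C1 and C7, and through the two substituted carbons. The right side shows carbon dioxide, made up of C9, O2 and the carbonyl oxygen, and a ring that keeps both substituents. As drawn, from left to right, this step is a retro-Diels-Alder loss of carbon dioxide from the bicyclic adduct of a 2-pyrone and an alkene.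

Two bonds break, C6-C9 and C5-O2. C7-C1 drops to a single bond, while C6-C7 and C1-C5 rise to double bonds, and O2-C9 rises to a double bond.

From the structures alone the forecaster reasoned that a single transition state would carry both breaks, with no intermediate. The forecaster judged C5-O2 the weaker and the more polar of the two bonds, and it expected C5-O2 to change before C6-C9. It reasoned that O2 could carry the developing negative charge. The forecaster expected the transition state to lie roughly midway, neither early nor late. The forecaster judged the barrier from the heating that extrusions of this kind would need.

The path can now be followed from the reactant end. What follows is electronic energy at B3LYP-D3(BJ)/def2-SVP in the gas phase, with each barrier counted from the minimum at the reactant end of the path, wherever nothing else is named. The bond orders are of Wiberg's kind, in the IAO basis and the charges are IAO charges.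

How many stages does the path have? The blind forecast that the path would run in one stage holds: the path has a single stage.

Where does the transition state lie? The transition state comes at 52% of the stretch of the path in which the bonds change. At the top of the climb the bonds to watch are C6-C9 and C5-O2. In the calculation, the point at 51% of the stretch of the path in which the bonds change has an electronic energy at B3LYP-D3(BJ)/def2-SVP in the gas phase of 31.1 kcal/mol above the minimum at the reactant end of the path, with 1.78 Å for C6-C9 (bond order 0.61), 2.20 Å for C5-O2 (0.27). The blind forecast that the transition state would be central holds: early or late is judged here by the bond orders: on average the two breaking bonds have come 54% of their way at the transition state (early under 40%, late over 60%), which makes it central; the place on the way, in per cent of the stretch, is a second measure.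

Do C5-O2 and C6-C9 change together or one after the other? The blind forecast that C5-O2 would change before C6-C9 along the path holds: along the path C6-C9 lags behind C5-O2. C5-O2 has made half of its change by 38% of the stretch of the path in which the bonds change, and C6-C9 has made half of its change by 60% of that stretch. At the transition state, C6-C9 is less advanced than C5-O2.

How high is the transition state? The calculation gives a barrier of 38.3 kcal/mol at ωB97M-V/def2-TZVP//B3LYP-D3(BJ)/def2-SVP in the gas phase, in electronic energy, above the minimum at the reactant end of the path. The path's own figure is a barrier of 31.1 kcal/mol at B3LYP-D3(BJ)/def2-SVP in the gas phase, in electronic energy, above the minimum at the reactant end of the path. The blind forecast of 31.0 kcal/mol for the barrier in electronic energy above the minimum at the reactant end of the path at B3LYP-D3(BJ)/def2-SVP in the gas phase proved 0.1 kcal/mol too low, which counts as a hit.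

The same two bonds, C6-C9 and C5-O2, are read once more at the close of the stretch. Along the computed path, the point at 100% of the stretch of the path in which the bonds change has an electronic energy at B3LYP-D3(BJ)/def2-SVP in the gas phase of 12.2 kcal/mol above the minimum at the reactant end of the path, with 2.38 Å for C6-C9 (bond order 0.08), 2.54 Å for C5-O2 (0.02). At 100% of that stretch the path is not yet at its end: the energy there lies 20.6 kcal/mol above the minimum at the product end of the path. The step has a -8.4 kcal/mol reaction energy at B3LYP-D3(BJ)/def2-SVP in the gas phase, in electronic energy, between the minima at the two ends of the path.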